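Look at the two molecules as drawn before anything else. The first is `C=CC`, written with labels as `C=[CH:6][CH3:8]`. Its middle carbon C6 carries the hydrogen H6 and sits between a methylene end and the methyl carbon C8, which carries H8. The second is `C#CC(=C)C`, with labels `C#C[C:4](C)=[CH2:2]`. Here C4 bears a methyl group and an ethynyl group and is doubly bonded to the methylene carbon C2.

What has to happen? Two hydrogens cross over. C8-H8 breaks and H8-C2 forms; C6-H6 breaks and C4-H6 forms. C8-C6 rises to a double bond and C4-C2 drops to a single bond. The products are `C=C=C` and `C#CC(C)C`. At the transition state the reacting atoms form a ring of six atoms.

What would you say with only these drawings in hand? The forecaster reasoned that the two hydrogens are unequal. It thought that the allylic bond at C8 is weak and would loosen readily, while the vinylic bond at C6 was thought to be strong and should resist. The forecaster therefore expected a path in two stages through one transition state: the H8 transfer should come first and the H6 transfer would come second. Within the H8 transfer, it expected C8-H8 to lengthen before H8-C2 is made. The forecaster judged that making the cumulated diene would cost more than saturating the double bond returns, so the products should lie above the reactant complex and the transition state should be late. With a strong bond to break and products above the reactants, the forecaster expected a large barrier.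

Now walk the path with me. Two conventions come before the numbers. For the energies, energies are given in electronic energy at B3LYP-D3(BJ)/def2-SVP in the gas phase, unless something else is named, and a barrier is counted from the complex of the two partners. For the bonds, the charges are IAO charges and the bond orders are of Wiberg's kind, in the IAO basis.

Where do the two hydrogens stand at a point near the reactant end? Look at all four bonds to hydrogen: at 24% of the stretch of the path in which the bonds change the electronic energy at B3LYP-D3(BJ)/def2-SVP in the gas phase is 37.2 kcal/mol above the complex of the two partners, with H8-C2 at 1.68 Å (bond order 0.15), C4-H6 at 1.69 Å (0.10), C8-H8 at 1.14 Å (0.81), C6-H6 at 1.10 Å (0.82).

Where is the top of the path? The calculation answers that the transition state lies at 46% of the stretch of the path in which the bonds change. How high is it? The climb comes out as a 55.4 kcal/mol barrier in electronic energy above the complex of the two partners at B3LYP-D3(BJ)/def2-SVP in the gas phase. On the same geometry, the second level gives a 64.3 kcal/mol barrier in electronic energy above the complex of the two partners at ωB97M-V/def2-TZVP//B3LYP-D3(BJ)/def2-SVP in the gas phase. On the height, the blind forecast of 50.0 kcal/mol for the barrier in electronic energy above the complex of the two partners at B3LYP-D3(BJ)/def2-SVP in the gas phase was 5.4 kcal/mol too low. Regarding the place of the saddle point, the blind forecast that the transition state would be late does not hold: judged by how far the bond changes have come, the transition state is central.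

What about the two transfers at that top? For the new bonds, at the transition state, H8-C2 is further along than C4-H6. For the bonds being given up, at the transition state, C8-H8 is further along than C6-H6.

How many stages does the path have? The blind forecast that the path would run in two stages does not hold: the path has a single stage. And within the transfer of H8 itself, the forecast that C8-H8 would change before H8-C2 along the path stays open: the calculation does not settle it.

Finally, go to the product end and check the same four bonds and the energy there: at 99% of the stretch of the path in which the bonds change the electronic energy at B3LYP-D3(BJ)/def2-SVP in the gas phase is 31.2 kcal/mol above the complex of the two partners, with H8-C2 at 1.10 Å (bond order 0.93), C4-H6 at 1.10 Å (0.85), C8-H8 at 2.03 Å (0.04), C6-H6 at 1.84 Å (0.06).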